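`C[N+:4]([B-:3](F)(F)[CH2:8][CH:2]=[CH2:6])=[C:9](C)C`

Both reactions share one frame: an allyl chain on boron B3, two fluorines on that boron, and a nitrogen N4 bound to B3 and double-bonded to C9, which carries two methyl groups. The methyl member is drawn as `C[N+:4]([B-:3](F)(F)[CH2:8][CH:2]=[CH2:6])=[C:9](C)C>>C[N:4]([B:3](F)F)[C:9](C)(C)[CH2:6][CH:2]=[CH2:8]`. In both reactions C6-C9 forms and C8-B3 breaks, while C2-C8 rises to a double bond, and C6-C2 and N4-C9 each drop to a single bond.

One thing differs, the group on N4: methyl in `[CH2:6]=[CH:2][CH2:8][B-:3](F)(F)[N+:4](C)=[C:9](C)C`, cyanomethyl in `[CH2:6]=[CH:2][CH2:8][B-:3](F)(F)[N+:4](CC#N)=[C:9](C)C`. N4 belongs to the ring of six atoms that the reacting atoms form: C6, C2, C8, B3, N4 and C9. As drawn, N4 neither gains nor loses a bond, and it stands next to C9 and to B3, one end each of the bond that forms and the bond that breaks. What does this one group do to the barrier? And what does it do to each of those two bonds?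

The barrier comes before the bonds. For the energies, here the level is ωB97M-V/def2-TZVP//B3LYP-D3(BJ)/def2-SVP in the gas phase, energies are told in electronic energy and a barrier is measured from the reactant at its lowest located minimum, save where something else is named. Each member's transition state is a boat; the chair paths are not compared here. In the calculation, going from the methyl member to the cyanomethyl member lowers the barrier in electronic energy above the reactant at its lowest located minimum at ωB97M-V/def2-TZVP//B3LYP-D3(BJ)/def2-SVP in the gas phase by 2.4 kcal/mol, from 22.8 kcal/mol to 20.4 kcal/mol.

Now the saddle points, and how far each bond has come there. For that, bond orders are Wiberg bond orders in the IAO basis, at B3LYP-D3(BJ)/def2-SVP. The transition state is central in both members.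

N4 is bonded to C9. How does the forming bond C6-C9 look in each member? In the optimised structures, C6-C9 at the transition state of the methyl member, 2.14 Å, is longer than that bond at the transition state of the cyanomethyl member, 2.10 Å. As for its bond order, the share of its change in bond order that C6-C9 has made at the transition state of the methyl member, 44%, and that at the transition state of the cyanomethyl member, 47%, are about the same.

N4 is also bonded to B3. What of the breaking bond C8-B3? The computed geometries have C8-B3 at the transition state of the cyanomethyl member, 1.89 Å, is shorter than that bond at the transition state of the methyl member, 1.96 Å. In bond order, C8-B3 has made 45% of its change in bond order at the transition state of the methyl member, and C8-B3 has made 40% of its change in bond order at the transition state of the cyanomethyl member. Within the methyl member, at the transition state of the methyl member, C8-B3 and C6-C9 are about equally far along.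

Where does the step end in each case? The calculation has the reaction energy in electronic energy between the reactant and the product, each at its lowest located minimum at ωB97M-V/def2-TZVP//B3LYP-D3(BJ)/def2-SVP in the gas phase for the methyl member, -14.6 kcal/mol, is higher than that for the cyanomethyl member, -18.0 kcal/mol.

How does the barrier go with the C8-B3 distance at the transition state?

In this pair the lower barrier in electronic energy above the reactant at its lowest located minimum at ωB97M-V/def2-TZVP//B3LYP-D3(BJ)/def2-SVP in the gas phase goes with the shorter C8-B3 distance at the transition state.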